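Start with what the drawing shows. The reactant `C=[C:4]1O[CH:7]=[C:9]=[CH:2][C:3]1=C` is a six-membered ring with one oxygen in it. C7, C9 and C2 sit in a row, with C9 carrying a double bond to each neighbour. C7 is attached to the ring oxygen, and the oxygen is attached to C4. C4 and C3 are ring neighbours, and each of them carries a methylene group outside the ring. In the product `C=[C-:4]/[O+]=[CH:7]\[C:9]1=[CH:2][C:3]1=C` the six-membered ring is gone. C3-C9 forms, which closes a three-membered ring of C9, C2 and C3 that keeps the methylene group on C3. C4-C3 breaks. That leaves C4 with a formal negative charge next to its own methylene group, and the oxygen with a formal positive charge and a double bond to C7, while C7-C9 drops to a single bond.

What would one make of this from the drawings alone? The forecaster reasoned that the bent run of double bonds in the ring is uncomfortable and that undoing it should pay part of the cost. The forecaster argued that the product, with its separated charges and its small unsaturated ring, should lie above the reactant, so the top of the path was expected toward the product side. The forecaster pictured C3 reaching C9 while C4-C3 was still in place, and it reasoned that C4-C3 would let go only afterwards. The path was expected to cross one transition state yet to show two separate bonding events.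

Now to the calculation, taken from the reactant end onward. Two conventions come in at this point: energies are given in electronic energy at B3LYP-D3(BJ)/def2-SVP in the gas phase, unless something else is named, and a barrier is counted from the minimum at the reactant end of the path, and bond orders are Wiberg bond orders in the IAO basis.

The thing to watch at the start is the gap between C3 and C9 and the state of the bond that joins C3 to C4. 3% into the stretch of the path in which the bonds change, the electronic energy at B3LYP-D3(BJ)/def2-SVP in the gas phase stands at 20.5 kcal/mol above the minimum at the reactant end of the path; C3-C9 is 2.12 Å long (bond order 0.06), C4-C3 is 1.64 Å long (0.95).

The next place worth stopping at is the top of the hill, where the reacting atoms form a ring of five atoms. The same two distances and the same two bond orders are the ones to read there. 59% into that stretch the energy stands at 77.5 kcal/mol; C3-C9 is 1.60 Å long (bond order 0.69), C4-C3 is 2.17 Å long (0.32).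

Where this point stands on the path is the next matter: the blind forecast that the transition state would be late holds: judged by how far the bond changes have come, the transition state is late.

On the question of sequence for the two bonds, the forecast that C3-C9 would change before C4-C3 along the path stays open: the calculation does not settle it.

The forecast that the path would run in two stages does not hold: the path has a single stage.

That leaves the height of the climb. Along this path the molecule faces a 77.5 kcal/mol barrier in electronic energy above the minimum at the reactant end of the path at B3LYP-D3(BJ)/def2-SVP in the gas phase. A single-point energy on the same geometries gives an 80.8 kcal/mol barrier in electronic energy above the minimum at the reactant end of the path at ωB97M-V/def2-TZVP//B3LYP-D3(BJ)/def2-SVP in the gas phase. As for the size of the barrier, the blind forecast of 25.0 kcal/mol for the barrier in electronic energy above the minimum at the reactant end of the path at B3LYP-D3(BJ)/def2-SVP in the gas phase lies 52.5 kcal/mol under the calculated value.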